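`c1ccc(O/[CH:8]=[CH:9]/[CH2:3][O:4][CH:6]=[CH2:1])cc1`

Two bonds define this rearrangement. C1-C8 forms, joining the terminal methylene carbon of the vinyl ether to the alkene carbon that bears the phenoxy group, and O4-C3 breaks, releasing the allylic methylene carbon from the ether oxygen. The remaining changes can be read from the drawn structures `c1ccc(O/[CH:8]=[CH:9]/[CH2:3][O:4][CH:6]=[CH2:1])cc1` and `c1ccc(O[C@H:8]([CH2:1][CH:6]=[O:4])[CH:9]=[CH2:3])cc1`. C6-O4 rises to a double bond and becomes the aldehyde carbonyl. C3-C9 rises to a double bond and becomes the new vinyl group. C1-C6 drops to a single bond, as does C9-C8. C8 ends as a stereocentre carrying the phenoxy oxygen, the vinyl group and the chain that leads to the aldehyde.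

In the calculation all of this takes place in one step, through a saddle point at which the reacting atoms C1, C6, O4, C3, C9 and C8 form a ring of six atoms in a chair shape. That saddle point, and the minima on both sides of it, were optimised at B3LYP-D3(BJ)/def2-SVP in the gas phase. Every other level discussed below is a single point on those geometries.

What this case can show is limited and worth putting precisely. How high is the barrier at the level of the geometries? What does each of the other levels give for the same saddle point? By how much does each differ from the geometries' own level? On conventions, what follows is electronic energy at B3LYP-D3(BJ)/def2-SVP in the gas phase wherever nothing else is named, with each barrier counted from the reactant at its lowest located minimum.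

As for the barrier, on the geometries optimised at B3LYP-D3(BJ)/def2-SVP, the saddle point's and those of the minima on both sides, the barrier in electronic energy above the reactant at its lowest located minimum in the gas phase comes to 26.7 kcal/mol at B3LYP-D3(BJ)/def2-SVP, 28.8 kcal/mol at B3LYP/6-31G(d), 24.7 kcal/mol at B3LYP-D3(BJ)/6-31G(d), 32.8 kcal/mol at M06-2X/6-311+G(d,p), 33.6 kcal/mol at M06-2X/6-31G(d) and 28.3 kcal/mol at PBE0-D3(BJ)/def2-TZVP.

The reaction energies are treated separately. The geometries' own level yields a reaction energy of -15.5 kcal/mol in electronic energy between the separate, relaxed molecules of the two sides at B3LYP-D3(BJ)/def2-SVP in the gas phase. The single points supply a reaction energy of -13.9 kcal/mol in electronic energy between the separate, relaxed molecules of the two sides at B3LYP/6-31G(d)//B3LYP-D3(BJ)/def2-SVP in the gas phase and a reaction energy of -16.8 kcal/mol in electronic energy between the separate, relaxed molecules of the two sides at B3LYP-D3(BJ)/6-31G(d)//B3LYP-D3(BJ)/def2-SVP in the gas phase. Next come a reaction energy of -16.0 kcal/mol in electronic energy between the separate, relaxed molecules of the two sides at M06-2X/6-311+G(d,p)//B3LYP-D3(BJ)/def2-SVP in the gas phase and a reaction energy of -15.8 kcal/mol in electronic energy between the separate, relaxed molecules of the two sides at M06-2X/6-31G(d)//B3LYP-D3(BJ)/def2-SVP in the gas phase. The remaining level provides a reaction energy of -15.3 kcal/mol in electronic energy between the separate, relaxed molecules of the two sides at PBE0-D3(BJ)/def2-TZVP//B3LYP-D3(BJ)/def2-SVP in the gas phase.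

The differences in the barrier can now be taken in the same sequence of levels. Set against B3LYP-D3(BJ)/def2-SVP, B3LYP/6-31G(d)//B3LYP-D3(BJ)/def2-SVP raises the barrier, counted from the reactant at its lowest located minimum, by 2.0 kcal/mol, both in electronic energy in the gas phase. Set against B3LYP-D3(BJ)/def2-SVP, B3LYP-D3(BJ)/6-31G(d)//B3LYP-D3(BJ)/def2-SVP lowers the barrier, counted from the reactant at its lowest located minimum, by 2.0 kcal/mol, both in electronic energy in the gas phase. Set against B3LYP-D3(BJ)/def2-SVP, M06-2X/6-311+G(d,p)//B3LYP-D3(BJ)/def2-SVP raises the barrier, counted from the reactant at its lowest located minimum, by 6.1 kcal/mol, both in electronic energy in the gas phase. Set against B3LYP-D3(BJ)/def2-SVP, M06-2X/6-31G(d)//B3LYP-D3(BJ)/def2-SVP raises the barrier, counted from the reactant at its lowest located minimum, by 6.9 kcal/mol, both in electronic energy in the gas phase. Set against B3LYP-D3(BJ)/def2-SVP, PBE0-D3(BJ)/def2-TZVP//B3LYP-D3(BJ)/def2-SVP raises the barrier, counted from the reactant at its lowest located minimum, by 1.6 kcal/mol, both in electronic energy in the gas phase.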